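Frontier orbital energies open the analysis of the step `Cl[C:6]#[N+:5][O-:9].CC1(C)CC(C)(C)[C:7]1=[S:1]>>CC1(C)CC(C)(C)[C:7]12[O:9][N:5]=[C:6](Cl)[S:1]2`, in which partner A is `[O-:9][N+:5]#[C:6]Cl`, which bears N5, C6 and O9, and partner B is `CC1(C)CC(C)(C)[C:7]1=[S:1]`, which bears S1 and C7. Partner A has the HOMO of partner A at -7.2 eV at B3LYP-D3(BJ)/def2-SVP and the LUMO of partner A at -0.4 eV at B3LYP-D3(BJ)/def2-SVP. Partner B has the HOMO of partner B at -5.8 eV at B3LYP-D3(BJ)/def2-SVP and the LUMO of partner B at -1.9 eV at B3LYP-D3(BJ)/def2-SVP.

The step drawn here, read from left to right, is a 1,3-dipolar cycloaddition of a nitrile oxide to a thiocarbonyl group.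

The structures show what has to happen. In partner A, C6 carries a chlorine atom and is triply bonded to N5, which bears a formal positive charge, while O9 bears a formal negative charge. The chain C6, N5, O9 therefore offers two ends to the reaction. In partner B, C7 is doubly bonded to S1 and belongs to a four-membered ring. Each ring neighbour of C7 carries two methyl groups, and the remaining ring atom is a methylene group. Two bonds have to form: C6-S1 and O9-C7. They close a five-membered ring that shares C7 with the four-membered ring. C6-N5 drops to a double bond, and S1-C7 drops to a single bond. O9-N5 is drawn single on both sides. How long are the new bonds at the transition state, how far has each come, and which partner gives electrons?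

The saddle point, where the reacting atoms form a ring of five atoms, shows C6-S1 at 2.40 Å and O9-C7 at 2.65 Å at the transition state. These distances compare with C6-S1 at 1.76 Å at the product end of the path and O9-C7 at 1.43 Å. How far has each bond come? The bond orders are of Wiberg's kind, in the IAO basis and the charges are IAO charges, at B3LYP-D3(BJ)/def2-SVP. The transition state carries a C6-S1 bond order of 0.28 at the transition state and an O9-C7 bond order of 0.16. Among the bonds already present, it has a C6-N5 bond order of 2.07, an S1-C7 bond order of 1.64 and an O9-N5 bond order of 1.40. On average the two forming bonds stand at 22% of their change in bond order, and this is an early transition state. The two forming bonds show a synchronicity of 0.78 at the transition state. Along the path O9-C7 lags behind C6-S1. The path has a single stage.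

Which way do electrons move? On the orbital side, the gap from the HOMO of partner A to the LUMO of partner B at B3LYP-D3(BJ)/def2-SVP, 5.3 eV, and the gap from the HOMO of partner B to the LUMO of partner A at B3LYP-D3(BJ)/def2-SVP, 5.4 eV, are about the same. The charges give the direction: partner B has given up 0.05 e of charge at the transition state, and partner A has taken up 0.05 e of charge at the transition state.

What does it cost to bend each partner into shape, and what is returned? Here the level is ωB97M-V/def2-TZVP//B3LYP-D3(BJ)/def2-SVP in the gas phase, energies are told in electronic energy and a barrier is measured from the separated molecules, save where something else is named. For the bending, the electronic distortion energy of partner A at B3LYP-D3(BJ)/def2-SVP in the gas phase, 10.3 kcal/mol, is larger than that of partner B, 3.6 kcal/mol. Contact between the partners brings an electronic interaction energy of -14.0 kcal/mol between the two distorted partners at the transition state at B3LYP-D3(BJ)/def2-SVP in the gas phase.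

How high is the climb, and where does the step end? The calculation gives a barrier that comes to 5.5 kcal/mol above the separated molecules, in electronic energy at ωB97M-V/def2-TZVP//B3LYP-D3(BJ)/def2-SVP in the gas phase. The end of the step lies at a reaction energy of -55.0 kcal/mol between the separate, relaxed molecules of the two sides, in electronic energy at ωB97M-V/def2-TZVP//B3LYP-D3(BJ)/def2-SVP in the gas phase.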